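Let us put on the board what the forecaster could see, and what not. It could see the two reactants, `N[O:2][C:3](N)=O` and `C[CH:4]=[CH2:9]`, and the one product, `C[C@H:4]([O:2]N)[CH2:9][C:3](N)=O`. It was told which bonds change, and it had no number of any calculation.

We read the structures ourselves. In the first reactant O2 sits between an amino group and C3, and C3 carries a carbonyl oxygen and a second amino group. In the alkene C4 bears the methyl group and C9 is the methylene end. Setting reactant and product side by side, C9-C3 forms, C4-O2 forms and C3-O2 breaks. The double bond C4-C9 drops to a single bond. The four reacting atoms C3, O2, C4 and C9 make a ring of four atoms at the saddle point.

Now the forecaster's reasoning. The forecaster pictured a tight four-centre arrangement in which three sigma bonds and one pi bond are reorganised at once. It reasoned that such an exchange would have no favourable orbital overlap, so the barrier should be very high. The forecaster judged the bond between C3 and O2 to be an ordinary ester-like carbon-oxygen bond that would be hard to stretch. In the forecaster's view the amino group on O2 would do nothing to make that cleavage easy. The forecaster argued that the forming bonds should be substantially developed before the breaking bond could release. From that it expected a central transition state, with the breaking bond clearly stretched and the new carbon-oxygen contact somewhat longer than it.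

The energies are electronic energies at B3LYP-D3/TZVP in the gas phase, each side as the set optimised it, each molecule on its own: the energies and the saddle point come from the RGD1 data set, which assigned the saddle point to this reaction with a trained classifier and reports no path followed from it at a DFT level. Ours are the bond orders (Wiberg, IAO basis) and the IAO charges, at B3LYP-D3(BJ)/def2-SVP on the set's geometries.

We begin with the geometry of the four-membered ring. For the new carbon-carbon contact the optimised saddle point has C9-C3 measuring 1.95 Å at the transition state. Next to it, on the oxygen side of the ring, we find C4-O2 measuring 2.02 Å. The forecast of 2.05 Å for C4-O2 was 0.03 Å too long, which counts as a hit. The bond that breaks is the remaining side of the ring, and the structure shows C3-O2 measuring 1.67 Å. On that side of the ring, the forecast of 1.95 Å for C3-O2 was 0.28 Å too long.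

Lengths are one way to look at the ring, bond orders another. The Wiberg analysis gives a bond order of 0.46 for C9-C3, a bond order of 0.31 for C4-O2 and a bond order of 0.57 for C3-O2. The former double bond of the alkene shows a bond order of 1.37 for C4-C9. How far has each bond come between the reactant picture and the product picture? In shares of the change, C9-C3 has made 48% of its change in bond order at the transition state, and C4-O2 has made 33% of its change in bond order. For the breaking bond, C3-O2 has made 44% of its change in bond order. Averaging over them, on average the three forming and breaking bonds stand at 41% of their change in bond order. The same analysis yields a synchronicity of 0.90 at the transition state. That brings us to the look of the saddle point as a whole: the blind forecast that the transition state would be central holds: the transition state is central.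

Now the energies. Comparing the two sides of the reaction, the data set has a -12.2 kcal/mol reaction energy. For the way back we write down a reverse barrier above the product that comes to 63.3 kcal/mol. In the forward direction the calculation finds a 51.1 kcal/mol barrier above the separate reactants. The blind forecast of 58.0 kcal/mol for the barrier was 6.9 kcal/mol too high.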